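`O=[C:7]1[O:11][C@@H:8]2[CH:9]=[CH:10][C@@:3]1(Cl)[C:4](C(F)F)=[CH:2]2`

Look for C3-C7 and C8-O11, the two bonds that have to break, as you read the reaction: `O=[C:7]1[O:11][C@@H:8]2[CH:9]=[CH:10][C@@:3]1(Cl)[C:4](C(F)F)=[CH:2]2>>O=[C:7]=[O:11].FC(F)[c:4]1[c:3](Cl)[cH:10][cH:9][cH:8][cH:2]1`. The step drawn here, read from left to right, is a retro-Diels-Alder loss of carbon dioxide from the bicyclic adduct of a 2-pyrone and an alkyne. What do you have on the left? One bicyclic molecule with bridgeheads C3 and C8, joined by three bridges of two atoms each: the lactone bridge of C7 and O11, the alkene bridge of C9 and C10, and the alkene bridge of C4 and C2. What sits on those atoms? C3 carries a chlorine atom, C8 a hydrogen, C7 a carbonyl oxygen, and C4 the difluoromethyl group. And on the right? Two molecules: carbon dioxide, built from C7, O11 and the carbonyl oxygen, and a benzene ring of C3, C10, C9, C8, C2 and C4, its two substituents on the neighbouring atoms C3 and C4. Which bonds are new? No pair of atoms that is apart on the left is bonded on the right. Inside the departing unit, C7-O11 rises to a double bond. C3-C10, C3-C4, C9-C8 and C8-C2, drawn single on the left, gain double-bond character in the ring, where C10-C9 and C4-C2, drawn double on the left, are ring bonds of the benzene. By reaction energy is meant the difference between the separate, relaxed molecules of the two sides; only the level of the energy changes: the geometries are those of B3LYP-D3(BJ)/def2-SVP; all energies are electronic energies in the gas phase. This step's reaction energy is -58.8 kcal/mol at B3LYP/def2-SVP and -52.8 kcal/mol at B3LYP-D3(BJ)/def2-SVP, a shift of +6.0 kcal/mol. In this class, with 367 steps counted, the shift has a median of +5.7 kcal/mol, eight of ten from +5.4 kcal/mol to +6.4 kcal/mol; among those counted, this step lies inside that span. Given a further step of the class, add 5.7 kcal/mol to the value at B3LYP/def2-SVP, and the result estimates its reaction energy at B3LYP-D3(BJ)/def2-SVP, usually to within 0.7 kcal/mol, as far as that span reaches from the median; the margin tells how well the one level can stand in for the other in this class, not how accurate either is. On this step: -58.8 kcal/mol plus 5.7 kcal/mol gives -53.1 kcal/mol; at B3LYP-D3(BJ)/def2-SVP the calculation gives -52.8 kcal/mol; 0.3 kcal/mol apart, inside the margin.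

How often such an estimate holds was counted on some computed cases of the class; for further cases it may hold less often.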